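A: Take the step as drawn: `CN(c1ccccc1)c1oc2ccccc2c(=O)c1[CH:6]=[O:4].C/[CH:8]=[CH:7]\[N:1]1CCC[C@H]1C(=O)[OH:2]>>CN(c1ccccc1)c1oc2ccccc2c(=O)c1[C@@H:6]([OH:4])[C@@H:8](C)/[CH:7]=[N+:1]1\CCC[C@H]1C(=O)[O-:2]`. C6 is an aldehyde carbon, double-bonded to O4 and attached to a ring carbon. That ring carbon lies between a ring ketone carbon and a ring carbon bearing an amino nitrogen with methyl and phenyl groups.

B: And the other molecule?

A: C8 carries a methyl group and is double-bonded to C7, and C7 sits on N1, the nitrogen of the proline ring. The ring carbon next to N1 bears the carboxylic acid group, with O2 holding H2.

B: Which bonds change in the drawing?

A: C6-C8 forms, O4-H2 forms, and H2-O2 breaks. C7-C8 drops to a single bond, N1-C7 rises to a double bond, and C6-O4 drops to a single bond. The product as drawn has a positive charge on N1 and a negative charge on O2.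

As drawn, the step is an addition of a proline enamine to an aldehyde.

B: How high is the saddle point? And how does its number depend on the kind of energy and on the zero?

A: We take the scale is gas-phase electronic energy, and a barrier counts from the separated molecules, unless said otherwise. Geometries and energies come from OrbMol v2, a neural network potential. The saddle point then carries a barrier that comes to 5.1 kcal/mol above the separated molecules, in electronic energy. Only one starting conformer was followed.

B: Now the next kind of energy.

A: Free energy (298 K, 1 atm, low modes after Grimme) in place of electronic energy raises the barrier, counted from the separated molecules, by 17.0 kcal/mol. Most of that rise is the price of joining two freely moving molecules into one. The calculation now shows a barrier that comes to 22.1 kcal/mol above the separated molecules, in free energy.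

B: What does that treatment of low modes do?

A: Each vibration's entropy is taken between that of an oscillator and that of a free rotor, closer to the rotor the softer the vibration.

B: And the other zero, with the two molecules in contact?

A: There the saddle point carries a barrier that comes to 17.8 kcal/mol above the complex of the two partners, in electronic energy. Counted from the complex of the two partners the barrier in electronic energy is 12.7 kcal/mol higher than counted from the separated molecules. Beside it stands a barrier that comes to 19.3 kcal/mol above the complex of the two partners, in free energy.

B: Where does the step lead?

A: The step has a reaction energy that comes to 2.6 kcal/mol between the minima at the two ends of the path (a count from the complex of the reactants, not from the separated molecules), in electronic energy. The potential was trained to reproduce ωB97M-V/def2-TZVPD results. To match DFT on steps of this kind, the energy of the saddle point was lowered by three tenths of a kcal/mol.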